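The azomethine ylide `[CH2-:6]/[N+:7](C)=[CH:5]\[C:4](C)=[O:10]` carries an acetyl group on C5 and a methyl group on N7, and C6 is a methylene end. The alkyne `[CH:2]#[C:1]Cl` has chlorine on C1 and hydrogen on C2, and its counterpart `[CH:2]#[C:1]C(F)(F)F` has a trifluoromethyl group on C1 in place of chlorine. The chloro member, as drawn, is `C/[N+:7]([CH2-:6])=[CH:5]/[C:4](C)=[O:10].Cl[C:1]#[CH:2]>>C[N:7]1[CH2:6][CH:2]=[C:1](Cl)[C@@H:5]1[C:4](C)=[O:10]`, and the trifluoromethyl member differs from it in this one group. C5-C1 and C6-C2 form in the same step, and C1-C2 drops to a double bond and C5-N7 to a single bond in the drawn product. The varied group therefore stands on an atom that gains a bond, next to the acetyl-bearing C5 of the new ring. The drawn product holds a five-membered ring containing nitrogen.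

The forecaster reasoned that the ylide would be an electron-rich partner even with its acetyl group. It reasoned that the reaction would be governed by how well the alkyne accepts electron density. The forecaster thought that the trifluoromethyl group would pull the alkyne orbitals down, having no lone pairs to push back. The forecaster argued that chlorine would withdraw as well, but that its lone pairs would partly offset this withdrawal. The forecaster judged that the cost of setting the trifluoromethyl group beside C5 would weigh less than this activation. The forecaster expected the trifluoromethyl member to have the lower barrier, and it guessed a size for the gap.

What follows is electronic energy at ωB97M-V/def2-TZVP on geometries from B3LYP-D3(BJ)/def2-SVP in the gas phase, with each barrier counted from the separated molecules, wherever nothing else is named. The blind forecast that the trifluoromethyl member would have the lower barrier holds: the barrier in electronic energy above the separated molecules at ωB97M-V/def2-TZVP//B3LYP-D3(BJ)/def2-SVP in the gas phase for the chloro member, 5.7 kcal/mol, is higher than that for the trifluoromethyl member, 0.2 kcal/mol. As for the size of the gap, the blind forecast of 3.0 kcal/mol for the gap by which the trifluoromethyl member would lie below the other, both barriers taken in electronic energy above the separated molecules at ωB97M-V/def2-TZVP//B3LYP-D3(BJ)/def2-SVP in the gas phase, came out 2.5 kcal/mol too small. In the calculation, the barrier in electronic energy above the separated molecules at ωB97M-V/def2-TZVP//B3LYP-D3(BJ)/def2-SVP in the gas phase of the chloro member lies 5.5 kcal/mol above that of the trifluoromethyl member.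

The varied group stands on C1. The bonds to ask about are C5-C1, at the carbon bearing that group, and C6-C2, at the other alkyne carbon. C5-C1 at the transition state of the chloro member, 2.51 Å, is longer than C6-C2, 2.42 Å, and C6-C2 at the transition state of the trifluoromethyl member, 2.40 Å, is shorter than C5-C1, 2.53 Å. Bond orders are Wiberg bond orders in the IAO basis, at B3LYP-D3(BJ)/def2-SVP. C6-C2 and C5-C1 are about equally far along at the transition state of the chloro member. Across the pair, the two members are about the same in the C5-C1 distance, the C6-C2 distance, the share of its change in bond order that C5-C1 has made and the share of its change in bond order that C6-C2 has made, all at the transition state. On the position of the saddle point along the path, the transition state is early in both members.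

Where the step ends, the reaction energy in electronic energy between the separate, relaxed molecules of the two sides at ωB97M-V/def2-TZVP//B3LYP-D3(BJ)/def2-SVP in the gas phase for the trifluoromethyl member, -78.0 kcal/mol, is lower than that for the chloro member, -76.2 kcal/mol. A second pair of barriers closes the comparison: the barrier in electronic energy above the separated molecules at B3LYP-D3(BJ)/def2-SVP in the gas phase for the chloro member, 2.0 kcal/mol, is higher than that for the trifluoromethyl member, -3.8 kcal/mol.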